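`CC(C)/[CH:2]=[S+:7]/[O-:6].c1cc([C:3]#[CH:9])ccn1>>CC(C)[C@H:2]1[S:7][O:6][CH:9]=[C:3]1c1ccncc1`

`CC(C)/[CH:2]=[S+:7]/[O-:6].CC(C)(C)[C:3]#[CH:9]>>CC(C)[C@H:2]1[S:7][O:6][CH:9]=[C:3]1C(C)(C)C`

Each of the two reactions drawn here, read from left to right, is a 1,3-dipolar cycloaddition of a sulfine (a thiocarbonyl oxide) to an alkyne.

Same in both: the sulfine partner, with an isopropyl group on C2, C2 double-bonded to S7, and S7 carrying O6; as drawn, S7 has the formal plus charge and O6 the formal minus. Same too: a terminal alkyne, C3 triple-bonded to C9, with C9 carrying the hydrogen. Two bonds form in each reaction: C2-C3 joins the sulfine carbon to the substituted alkyne carbon, and O6-C9 joins the sulfine oxygen to the terminal alkyne carbon. No bond is drawn as breaking. C2-S7 drops to a single bond, and C3-C9 goes from triple to double. The one change sits on C3, an atom that gains a bond: the 4-pyridyl member has a pyridine ring attached there through the carbon opposite the ring nitrogen, and the tert-butyl member has a quaternary carbon bearing three methyl groups. Each product is a neutral five-membered ring running C2, S7, O6, C9, C3, with sulfur and oxygen adjacent, the C3-C9 double bond in the ring, the isopropyl group on the stereocentre C2 and the varied group still on C3.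

Either member's barrier starts from the separated molecules; both levels use one set of geometries, optimised at B3LYP-D3(BJ)/def2-SVP; two barriers that lie 1.0 kcal/mol or less apart count as too close to call; the kind of energy and the medium stay the same throughout: electronic energy, in the gas phase.

The barriers at M06-2X/def2-TZVP are 20.1 kcal/mol for the 4-pyridyl member and 26.4 kcal/mol for the tert-butyl member: the 4-pyridyl member has the lower barrier, by 6.3 kcal/mol.

The 4-pyridyl member's barrier stands at 19.9 kcal/mol and the tert-butyl member's at 25.9 kcal/mol at ωB97M-V/def2-TZVP: the 4-pyridyl member has the lower barrier, by 6.0 kcal/mol.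

Between M06-2X/def2-TZVP and ωB97M-V/def2-TZVP the two barriers move by -0.2 kcal/mol (the 4-pyridyl member) and -0.5 kcal/mol (the tert-butyl member); the tert-butyl member's barrier less the 4-pyridyl member's makes a gap of +6.3 kcal/mol before the change and of +6.0 kcal/mol after, a move of 0.3 kcal/mol.

With 617 pairs of 500 reactions of this class counted, the sizes of the moves have these medians: 0.6 kcal/mol for a barrier, 0.2 kcal/mol for a gap; for eight of ten gaps the move is 0.5 kcal/mol or less; where the gap is called at M06-2X/def2-TZVP, in 289 pairs, the order holds at ωB97M-V/def2-TZVP in 280, turns in none and is too close to call in 9; this pair is one of those counted.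

As for a further pair of this class, the gap at M06-2X/def2-TZVP carries over to ωB97M-V/def2-TZVP as it is, within 0.5 kcal/mol in eight cases of ten; a single barrier is another matter: its median move, 0.6 kcal/mol, is at least twice the gap's, 0.2 kcal/mol; what is counted is what the change of level does to a pair's gap, not the error of either level.

With 0.3 kcal/mol, the move of this pair's gap lies within the allowance of 0.5 kcal/mol; the order of the two holds, with the 4-pyridyl member the lower at M06-2X/def2-TZVP as at ωB97M-V/def2-TZVP.

How often such an estimate holds was counted on some computed cases of the class; for further cases it may hold less often.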